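What sits at the reacting atoms of this step, and what does the step make of them?

Start with the drawing: `c1ccc([C:4]([CH:3]=[CH2:8])=[CH2:7])cc1.N#C[C:9]#[CH:1]>>N#C[C:9]1=[CH:1][CH2:7][C:4](c2ccccc2)=[CH:3][CH2:8]1`. The step drawn here, read from left to right, is a Diels-Alder reaction with an alkyne as the dienophile.

Take the groups on the left side. In `c1ccc([C:4]([CH:3]=[CH2:8])=[CH2:7])cc1`, a phenyl group sits on C4, right next to the reacting methylene end C7. The other reacting end, the methylene carbon C8, has C3 as its neighbour, and C3 bears one hydrogen. The chain of four carbons reads C7, C4, C3, C8, with double bonds at C4-C7 and C8-C3 and a single bond at C3-C4. The second molecule is the alkyne `N#C[C:9]#[CH:1]`: C9 and C1 share the triple bond, C9 bears the cyano group, and C1 bears one hydrogen.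

On the right stands one molecule, `N#C[C:9]1=[CH:1][CH2:7][C:4](c2ccccc2)=[CH:3][CH2:8]1`, a ring of six carbons. Two new bonds close it: C8-C9 joins one methylene carbon to the cyano-bearing carbon, and C7-C1 joins the other to the hydrogen-bearing carbon. C4-C7 drops to a single bond, and so does C8-C3. C3-C4 rises to a double bond. C9-C1 loses its triple bond and stands as a double bond in the ring.

All energies are electronic energies in the gas phase; by reaction energy is meant the difference between the separate, relaxed molecules of the two sides; one set of geometries, optimised at B3LYP-D3(BJ)/def2-SVP, serves both levels. The reaction energy of this step is -70.2 kcal/mol at B3LYP-D3(BJ)/def2-SVP, -63.5 kcal/mol at B3LYP-D3(BJ)/def2-TZVP, a shift of +6.7 kcal/mol. Over 393 counted steps of this class, the shift has a median of +7.1 kcal/mol, eight of ten from +5.3 kcal/mol to +9.3 kcal/mol; among those counted, this step lies inside that span. On a further step of the class, the reaction energy at B3LYP-D3(BJ)/def2-TZVP is estimated as the one at B3LYP-D3(BJ)/def2-SVP plus 7.1 kcal/mol, with a margin of 2.2 kcal/mol, that span's farthest reach from its median; that margin is on the change of level alone. Applied to this step, the rule turns -70.2 kcal/mol into -63.1 kcal/mol (plus 7.1 kcal/mol); at B3LYP-D3(BJ)/def2-TZVP the calculation gives -63.5 kcal/mol, a gap of 0.4 kcal/mol, inside the margin; without the median shift the two values lie 6.7 kcal/mol apart.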